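In the diene `[CH2:7]=[CH:4][C:2](=[CH2:5])C`, C5 and C7 are the two methylene ends. A methyl group sits on C2, the inner carbon next to C5, while C4, the inner carbon next to C7, carries a hydrogen. The aldehyde `[O:3]=[CH:6]Cc1ccncc1` offers the carbonyl pair C6 and O3. C6 bears a hydrogen and a methylene link that leads to the pyridine ring, at the ring carbon opposite the nitrogen. The reaction as drawn is `C[C:2]([CH:4]=[CH2:7])=[CH2:5].c1cc(C[CH:6]=[O:3])ccn1>>C[C:2]1=[CH:4][CH2:7][C@@H:6](Cc2ccncc2)[O:3][CH2:5]1`. As drawn, from left to right, this step is a hetero-Diels-Alder reaction of a diene with a heterodienophile. Two bonds form, C7-C6 and C5-O3. In the same step C4-C2 rises to a double bond, and C6-O3, C7-C4 and C2-C5 each drop to a single bond. The drawn product thus holds a six-membered ring of C2, C4, C7, C6, O3 and C5, with the methyl group still on C2 and the pyridine-bearing methylene group on C6.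

The saddle point and the minima on both sides were optimised at B3LYP-D3(BJ)/def2-SVP in the gas phase. The saddle point found is endo, and there the reacting atoms form a ring of six atoms. Every other level named below is a single point on those structures. How high is the barrier, what is the reaction energy, and how far do these numbers differ from level to level? Energies are given in electronic energy at B3LYP-D3(BJ)/def2-SVP in the gas phase and a barrier is counted from the separated molecules, unless something else is named.

The step has a barrier of 17.3 kcal/mol at B3LYP-D3(BJ)/def2-SVP in the gas phase, in electronic energy, above the separated molecules, together with a reaction energy of -29.6 kcal/mol at B3LYP-D3(BJ)/def2-SVP in the gas phase, in electronic energy, between the separate, relaxed molecules of the two sides. The first single point yields a barrier of 28.8 kcal/mol at B3LYP/def2-SVP//B3LYP-D3(BJ)/def2-SVP in the gas phase, in electronic energy, above the separated molecules, alongside a reaction energy of -23.8 kcal/mol at B3LYP/def2-SVP//B3LYP-D3(BJ)/def2-SVP in the gas phase, in electronic energy, between the separate, relaxed molecules of the two sides. Set against B3LYP-D3(BJ)/def2-SVP, B3LYP/def2-SVP//B3LYP-D3(BJ)/def2-SVP raises the barrier, counted from the separated molecules, by 11.5 kcal/mol; both barriers are in electronic energy in the gas phase.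

Three further levels differ from each other in basis set alone. The first of them yields a barrier of 20.1 kcal/mol at M06-2X/6-31G(d)//B3LYP-D3(BJ)/def2-SVP in the gas phase, in electronic energy, above the separated molecules, alongside a reaction energy of -35.8 kcal/mol at M06-2X/6-31G(d)//B3LYP-D3(BJ)/def2-SVP in the gas phase, in electronic energy, between the separate, relaxed molecules of the two sides. Set against B3LYP-D3(BJ)/def2-SVP, M06-2X/6-31G(d)//B3LYP-D3(BJ)/def2-SVP raises the barrier, counted from the separated molecules, by 2.8 kcal/mol; both barriers are in electronic energy in the gas phase. The second brings a barrier of 22.7 kcal/mol at M06-2X/6-311+G(d,p)//B3LYP-D3(BJ)/def2-SVP in the gas phase, in electronic energy, above the separated molecules, alongside a reaction energy of -30.9 kcal/mol at M06-2X/6-311+G(d,p)//B3LYP-D3(BJ)/def2-SVP in the gas phase, in electronic energy, between the separate, relaxed molecules of the two sides. Set against B3LYP-D3(BJ)/def2-SVP, M06-2X/6-311+G(d,p)//B3LYP-D3(BJ)/def2-SVP raises the barrier, counted from the separated molecules, by 5.4 kcal/mol; both barriers are in electronic energy in the gas phase. The third brings a barrier of 24.5 kcal/mol at M06-2X/def2-TZVP//B3LYP-D3(BJ)/def2-SVP in the gas phase, in electronic energy, above the separated molecules, alongside a reaction energy of -30.2 kcal/mol at M06-2X/def2-TZVP//B3LYP-D3(BJ)/def2-SVP in the gas phase, in electronic energy, between the separate, relaxed molecules of the two sides. Set against B3LYP-D3(BJ)/def2-SVP, M06-2X/def2-TZVP//B3LYP-D3(BJ)/def2-SVP raises the barrier, counted from the separated molecules, by 7.2 kcal/mol; both barriers are in electronic energy in the gas phase.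

The remaining level gives a barrier of 24.6 kcal/mol at ωB97X-D/def2-TZVP//B3LYP-D3(BJ)/def2-SVP in the gas phase, in electronic energy, above the separated molecules, alongside a reaction energy of -28.9 kcal/mol at ωB97X-D/def2-TZVP//B3LYP-D3(BJ)/def2-SVP in the gas phase, in electronic energy, between the separate, relaxed molecules of the two sides. Set against B3LYP-D3(BJ)/def2-SVP, ωB97X-D/def2-TZVP//B3LYP-D3(BJ)/def2-SVP raises the barrier, counted from the separated molecules, by 7.3 kcal/mol; both barriers are in electronic energy in the gas phase.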